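Bonds to make and break on this one, labels straight off the drawing: `C=C[C:6]#[N+:3][O-:8].C/[N:5]=[CH:2]/CCC#N>>C=C[C:6]1=[N:3][O:8][C@H:2](CCC#N)[N:5]1C`. As drawn, from left to right, this step is a 1,3-dipolar cycloaddition of a nitrile oxide to an imine. New on the product side: C6-N5 and O8-C2, two bonds, each joining one molecule to the other. No bond is lost outright. C6-N3 drops from the triple bond of the left side to a double bond, and N5-C2 drops to a single bond. Every heavy atom of the left side turns up in the one product.

Left side, molecule by molecule. `C=C[C:6]#[N+:3][O-:8]` is the nitrile oxide: N3 carries the formal plus, O8 the formal minus, and C6 carries a vinyl group. `C/[N:5]=[CH:2]/CCC#N` is the imine: N5 carries a methyl group, and C2 carries one hydrogen and a two-carbon chain that ends in a cyano group.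

Right side. `C=C[C:6]1=[N:3][O:8][C@H:2](CCC#N)[N:5]1C` is a single neutral molecule with a ring of five atoms, running C6, N3, O8, C2, N5 and back to C6. The formal charges on N3 and O8 are gone as drawn. C2 is now a stereocentre, drawn as one configuration.

Both reaction energies are differences between the separate, relaxed molecules of the two sides, product side less reactant side; energies, geometries and harmonic frequencies alike come from B3LYP-D3(BJ)/def2-SVP, gas phase; in this class two molecules become one. In electronic energy the reaction energy is -38.9 kcal/mol, with zero-point energy -34.6 kcal/mol: this step's correction comes to +4.3 kcal/mol. The correction is a change in zero-point energy, the energy that every vibration keeps even at absolute zero: where two molecules join, part of their translation and rotation turns into new vibrations, which add to the product side's zero-point energy. For the 22,029 computed steps of whatever class in which two molecules become one, the largest with 28 non-hydrogen atoms, around a median of +4.5 kcal/mol, four in five of the corrections lie from +3.4 kcal/mol to +5.6 kcal/mol; for a similar step of a class not counted here: add 4.5 kcal/mol to its electronic reaction energy; margin 1.1 kcal/mol. That margin comes from the classes counted, most of them cycloadditions, and holds less often outside them. In this one class 74 steps are counted: median correction +4.1 kcal/mol, four fifths of them between +3.5 kcal/mol and +5.0 kcal/mol; this step's own correction lies inside that range. The reaction energy with zero-point energy of a further step of this class is estimated by its electronic reaction energy plus 4.1 kcal/mol, the margin being 0.9 kcal/mol, as far as that range reaches from the median; such a margin covers the correction alone and says nothing of how accurate either reaction energy is. On this step, by the count of molecules alone, -38.9 kcal/mol plus 4.5 kcal/mol gives -34.4 kcal/mol, 0.2 kcal/mol from the computed -34.6 kcal/mol: inside the count's margin of 1.1 kcal/mol. By the class's median, -38.9 kcal/mol plus 4.1 kcal/mol, the estimate for this step is -34.8 kcal/mol: a gap of 0.2 kcal/mol to the computed -34.6 kcal/mol, inside the class's margin of 0.9 kcal/mol; here the two rules come equally near.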